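For the step `C[C:3](N[O:2][CH:1]=O)=[O:9]>>C[C:3]1([O:9][CH:1]=O)N[O:2]1`, in which C3-O2 and C1-O9 have to be made and C1-O2 has to be broken, how large is the barrier and what is to be allowed for on a next step of its kind? The bonds that change in this step: two carbon-oxygen bonds form, a carbon-oxygen bond breaks and a carbon-oxygen double bond becomes a single bond; the members of its class, steps that start from one molecule, drawn from two public data sets and recomputed here, share this pattern. In the steps of one class the same bonds change and the same ones share an atom; the members have at most 10 non-hydrogen atoms. The reactant is an acetamide whose nitrogen carries one hydrogen and a formyloxy group. C3 is the carbonyl carbon of the acetyl part: it bears a methyl group, the double-bonded O9 and the nitrogen. The nitrogen is singly bonded to O2, and O2 is the ester oxygen of the formyl part, whose carbon C1 bears one hydrogen and a double-bonded oxygen. In the step the formyl group passes from O2 to O9 within the one molecule, O2 forms its new bond to C3, and C3-O9 drops to a single bond. At the saddle point the reacting atoms C3, O2, C1 and O9 form a ring of four atoms. The product has a new three-membered ring of C3, the nitrogen and O2, and C3, now a ring carbon, bears the methyl group and, through O9, the formyloxy group. Both barriers are electronic energies in the gas phase, counted from the minimum at the reactant end of the path, on geometries from B3LYP-D3(BJ)/def2-SVP. At B3LYP/def2-SVP this step's barrier is 66.1 kcal/mol, at B3LYP-D3(BJ)/def2-SVP 65.6 kcal/mol: a move by -0.5 kcal/mol. Over 72 steps of the class, computed alike, that change has a median of -0.2 kcal/mol; its middle eight tenths run from -0.8 kcal/mol to +0.4 kcal/mol: this step lies inside that span. The class's median move is small, -0.2 kcal/mol, so it is the allowance that counts; for a next step of this class computed alike, add the class's median to its barrier at B3LYP/def2-SVP and allow 0.6 kcal/mol either way for the barrier at B3LYP-D3(BJ)/def2-SVP: in the class itself that held for eight of ten or more of the steps. This step itself: 66.1 kcal/mol at B3LYP/def2-SVP against 65.6 kcal/mol at B3LYP-D3(BJ)/def2-SVP, 0.5 kcal/mol apart; with the median added 65.9 kcal/mol, 0.3 kcal/mol apart: within the allowance. This step is one of the 72 steps counted.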